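What could the forecaster see? It saw the structures and the list of bonds that change. It knew the level and the medium. It saw no energy, no length and no charge from the calculation. I start from the same place, with the step as drawn: `COC(=O)O[C:6]1=[CH:9][C@H:7](c2ccccc2)[O:5][C:1](=O)[CH2:2]1>>COC(=O)O[C:6](/[CH:9]=[CH:7]/c1ccccc1)=[CH2:2].O=[C:1]=[O:5]`.

I read the left side atom by atom. C1, C2, C6, C9, C7 and O5 make up a six-membered ring. C1 is the carbonyl carbon and is bonded to O5. C2 is a methylene between C1 and C6. C6 carries the oxygen of the carbonate group and is double bonded to C9. C7 carries the phenyl group and is bonded to O5. On the right I see the diene `C=C(/C=C/c1ccccc1)OC(=O)OC` and `O=C=O`.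

Now the bookkeeping. Two bonds break, C2-C1 and C7-O5. C2-C6 rises to a double bond. C9-C7 rises to a double bond. C6-C9 drops to a single bond. O5-C1 rises to a double bond, so C1 leaves with both its oxygens. I commit to that reading.

The step drawn here, read from left to right, is a retro-hetero-Diels-Alder loss of carbon dioxide from a 3,6-dihydro-2-pyranone to a diene.

Which of the two breaking bonds would go further? The forecaster reasoned that the phenyl group on C7 would stabilize partial positive charge as C7-O5 loosened. It thought that the carbonate oxygen on C6 would push electron density into the same allylic fragment. The departing O5-C1 unit should take on carboxylate character. The forecaster concluded that C7-O5 would be the stretched bond and that C2-C1 would trail it.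

How high would the climb be? The forecaster reasoned that the barrier would be kept down by a ring already partly unsaturated and by a very stable leaving fragment. It expected the phenyl and carbonate groups to bring the barrier down further by stabilizing the polarized structure.

Where on the path would the saddle point sit? The forecaster judged that the products would lie only somewhat below the reactant in electronic energy. It concluded that the transition state should be central.

Now I turn to the calculation. Energies are given in electronic energy at M06-2X/def2-TZVP//B3LYP-D3(BJ)/def2-SVP in the gas phase, unless something else is named, and a barrier is counted from the minimum at the reactant end of the path. I take the two ends of the path first. The step as drawn comes with a -6.2 kcal/mol reaction energy in electronic energy between the minima at the two ends of the path at M06-2X/def2-TZVP//B3LYP-D3(BJ)/def2-SVP in the gas phase.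

Next is the climb itself. In the calculation, the barrier in electronic energy above the minimum at the reactant end of the path in the gas phase, always with the saddle point and the minima on both sides as optimised at B3LYP-D3(BJ)/def2-SVP, comes to 28.6 kcal/mol at B3LYP-D3(BJ)/def2-SVP, 27.7 kcal/mol at B3LYP/6-31G(d), 33.9 kcal/mol at PBE0-D3(BJ)/def2-SVP, 37.3 kcal/mol at ωB97X-D/def2-SVP and 36.5 kcal/mol at M06-2X/def2-TZVP. The blind forecast of 33.0 kcal/mol for the barrier in electronic energy above the minimum at the reactant end of the path at M06-2X/def2-TZVP//B3LYP-D3(BJ)/def2-SVP in the gas phase lies 3.5 kcal/mol under the calculated value.

I move to the geometry and take one breaking bond at a time. The carbon-carbon bond starts as C2-C1 measuring 1.52 Å at the reactant end of the path. Next comes C2-C1 measuring 1.70 Å at the transition state. The forecast of 2.02 Å for C2-C1 is 0.32 Å longer than the calculated value.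

Now the carbon-oxygen bond. It starts as C7-O5 measuring 1.44 Å at the reactant end of the path. Next comes C7-O5 measuring 2.24 Å at the transition state. For this second distance, the forecast of 2.25 Å for C7-O5 is 0.01 Å longer than the calculated value and counts as a hit.

Distances are one measure, and I want a second. By bond order is meant the Wiberg bond order in the IAO basis, by charge the IAO charge, at B3LYP-D3(BJ)/def2-SVP. I take the breaking bonds again, C2-C1 with a bond order of 0.70 at the transition state and C7-O5 with a bond order of 0.24. Around the rest of the ring I find C2-C6 with a bond order of 1.19, C9-C7 with a bond order of 1.40 and O5-C1 with a bond order of 1.48. The ring also holds C6-C9 with a bond order of 1.42.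

How far has each breaking bond come? C2-C1 has made 27% of its change in bond order. C7-O5 has made 74% of its change in bond order. As for the sequence, along the path C7-O5 changes before C2-C1. The path has a single stage. The two breaking bonds have made 51% of their change in bond order on average at the transition state. As to where the saddle point lies on the path, the blind forecast that the transition state would be central holds: the saddle point is central.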